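In the step `CC(O)(C[CH:2](C)O)[C:5](C)=[O:3]>>CC1(O)C[C:2](C)(O)[C:5]1(C)[OH:3]`, C5 is the carbonyl carbon of a methyl ketone: it carries a double bond to O3, a methyl group and a neighbouring carbon that bears a methyl group and a hydroxyl group of its own. C2 is a secondary alcohol carbon: it carries a methyl group, a hydroxyl group, H2 and a methylene group. By its class are meant the steps of two public data sets, computed anew, that share its pattern of bonds formed, broken and changed in order between the same elements. The reactant is an open-chain keto diol. Two carbon atoms stand between C2 and C5 along the chain: the methylene carbon and the tertiary alcohol carbon next to C5. O3 is the one oxygen of the molecule that carries no hydrogen, and H2 sits on C2, at the other end of that stretch of chain. Two bonds form in this step and one breaks. C2-C5 forms, linking the alcohol carbon to the carbonyl carbon. C2-H2 breaks and O3-H2 forms, with H2 passing from carbon to oxygen. C5-O3 drops to a single bond. At the saddle point the reacting atoms form a ring of four atoms, made up of C2, C5, O3 and H2. The product `CC1(O)C[C:2](C)(O)[C:5]1(C)[OH:3]` holds a ring of four carbon atoms, which the open chain of the reactant lacks. In this ring C2 bears its methyl group and its hydroxyl group, and C5 bears its methyl group and a new hydroxyl group made of O3 and the former H2. Gas phase, electronic energies, barriers from the minimum at the reactant end of the path; the geometries come from B3LYP-D3(BJ)/def2-SVP. At M06-2X/def2-TZVP this step's barrier is 85.8 kcal/mol, at ωB97M-V/def2-TZVP 85.5 kcal/mol: a move by -0.3 kcal/mol. The 95 steps of its class computed alike show -0.4 kcal/mol in the median for that change, eight of ten between -1.8 kcal/mol and +0.6 kcal/mol: this step lies inside that span. Between M06-2X/def2-TZVP and ωB97M-V/def2-TZVP the class's median move is small, -0.4 kcal/mol: on a next step of this class computed alike it is the allowance that counts: 1.4 kcal/mol around the barrier at M06-2X/def2-TZVP with the median added, as in eight of ten or more of these steps. On this step itself 85.8 kcal/mol with the median added gives 85.4 kcal/mol, 0.1 kcal/mol from the 85.5 kcal/mol at ωB97M-V/def2-TZVP: within that allowance; without the median added the miss is 0.3 kcal/mol; this step is one of the 95 steps counted.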